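`CC[S:2][O:1][CH2:5][C:4]#[C:3]Cc1ccccc1`

On the board we have an ethyl group on S2, and S2 is bonded to O1. O1 is bonded to the methylene carbon C5, C5 to the alkyne carbon C4, and the far alkyne carbon C3 carries a benzyl group. Here is the step as we draw it: `CC[S:2][O:1][CH2:5][C:4]#[C:3]Cc1ccccc1>>CC[S@:2](=[O:1])[C:3](Cc1ccccc1)=[C:4]=[CH2:5]`.

As drawn, from left to right, this step is a [2,3]-sigmatropic rearrangement of a propargylic sulfenate to an allenyl sulfoxide.

Reading the two sides, we see that C3-S2 forms and C5-O1 breaks, while C4-C5 and O1-S2 each rise to a double bond and C3-C4 drops from a triple to a double bond. The reacting atoms form a ring of five atoms at the transition state.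

What did the forecaster make of this from the structures alone? The forecaster reasoned that a weak sulfur-oxygen single bond would give way to the much stronger sulfinyl bond of the sulfoxide. It thought the cost of turning an internal alkyne into an allene would be outweighed by that gain, and it concluded that the step should be clearly downhill. It reasoned that the linear alkyne would have to bend in the ring, and it expected a stiffer shift than for an allylic substrate.

Let us fix our count: unless something else is named, barriers are counted from the reactant at its lowest located minimum and given in electronic energy, in the gas phase, at ωB97M-V/def2-TZVP//B3LYP-D3(BJ)/def2-SVP. For the climb to the saddle point, the calculation gives a 20.4 kcal/mol barrier at ωB97M-V/def2-TZVP//B3LYP-D3(BJ)/def2-SVP in the gas phase, in electronic energy, above the reactant at its lowest located minimum. The blind forecast of 18.0 kcal/mol for the barrier in electronic energy above the reactant at its lowest located minimum at ωB97M-V/def2-TZVP//B3LYP-D3(BJ)/def2-SVP in the gas phase was 2.4 kcal/mol too low.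

Now we go through the kinds of energy. Zero-point energy comes in first, and we write a 19.1 kcal/mol barrier at ωB97M-V/def2-TZVP//B3LYP-D3(BJ)/def2-SVP in the gas phase, in electronic energy with zero-point energy, above the reactant at its lowest located minimum. Enthalpy brings us to an 18.6 kcal/mol barrier at ωB97M-V/def2-TZVP//B3LYP-D3(BJ)/def2-SVP in the gas phase, in enthalpy, above the reactant at its lowest located minimum. Harmonic free energy stands at a 20.5 kcal/mol barrier at ωB97M-V/def2-TZVP//B3LYP-D3(BJ)/def2-SVP in the gas phase, in free energy (harmonic, 1 atm), above the reactant at its lowest located minimum.

The treatment of low modes after Grimme gives each vibration an entropy between that of a harmonic oscillator and that of a free rotor, the softer the vibration the closer to the rotor, while zero-point energy and enthalpy stay harmonic. With that treatment we have a 19.9 kcal/mol barrier at ωB97M-V/def2-TZVP//B3LYP-D3(BJ)/def2-SVP in the gas phase, in free energy (low modes after Grimme, 1 atm), above the reactant at its lowest located minimum.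

The standard state comes next, and the harmonic count then stands at a 20.5 kcal/mol barrier at ωB97M-V/def2-TZVP//B3LYP-D3(BJ)/def2-SVP in the gas phase, in free energy (harmonic, 1 M), above the reactant at its lowest located minimum. The low-mode count comes to a 19.9 kcal/mol barrier at ωB97M-V/def2-TZVP//B3LYP-D3(BJ)/def2-SVP in the gas phase, in free energy (low modes after Grimme, 1 M), above the reactant at its lowest located minimum.

From where do we count? The minimum at the reactant end of the path is a starting point of its own, and from it we write a 20.4 kcal/mol barrier at ωB97M-V/def2-TZVP//B3LYP-D3(BJ)/def2-SVP in the gas phase, in electronic energy, above the minimum at the reactant end of the path.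

Where does the step lead? The path has a -3.9 kcal/mol reaction energy at ωB97M-V/def2-TZVP//B3LYP-D3(BJ)/def2-SVP in the gas phase, in electronic energy, between the minima at the two ends of the path. We also write a 5.1 kcal/mol reaction energy at B3LYP-D3(BJ)/def2-SVP in the gas phase, in electronic energy, between the minima at the two ends of the path. Beside these stands a -5.0 kcal/mol reaction energy at ωB97M-V/def2-TZVP//B3LYP-D3(BJ)/def2-SVP in the gas phase, in electronic energy, between the reactant and the product, each at its lowest located minimum. The blind forecast of -22.0 kcal/mol for the reaction energy in electronic energy between the reactant and the product, each at its lowest located minimum at ωB97M-V/def2-TZVP//B3LYP-D3(BJ)/def2-SVP in the gas phase was 17.0 kcal/mol too low.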